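What could the forecaster see? It had the two structures, the bonds that change, the level, the medium and the question. It had no number of the calculation. I start where it started, with the step as drawn: `C/[N:2]=[CH:9]/[CH:5]=[CH:1]\[O:4][C:6](=O)c1ccc(C(F)(F)F)cc1>>C[N:2](/[CH:9]=[CH:5]\[CH:1]=[O:4])[C:6](=O)c1ccc(C(F)(F)F)cc1`. The step drawn here, read from left to right, is a 1,5-shift of an acyl group from oxygen to nitrogen.

I read the left side atom by atom. C6 is the carbonyl carbon of the ester. It carries the aryl ring with the trifluoromethyl group. O4 links C6 to the chain. The chain runs from C1 through C5 to C9 and ends at N2, the imine nitrogen, which bears a methyl group. Now the right side. N2 holds C6, and O4 is the aldehyde oxygen on C1. So N2-C6 forms and O4-C6 breaks. Both changes sit at C6. The chain shifts its double bonds. C1-O4 rises to a double bond, and so does C9-C5. N2-C9 drops to a single bond, and so does C5-C1. That much is fixed by the drawing.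

Now the forecaster's reasoning. The forecaster pictured N2, the chain, O4 and C6 as one closed cyclic arrangement. It expected a partly tetrahedral C6 between the incoming nitrogen and the departing oxygen. The forecaster reasoned that the barrier would be set by a neutral nitrogen attacking with no acid or base help. It expected the trifluoromethyl group to make C6 a better electrophile and to lower that barrier somewhat. The forecaster reasoned that trading the ester for an amide with a conjugated aldehyde would run downhill. It concluded that the transition state should be central, with both bonds partly changed. It expected both bonds to be well stretched there, with N2-C6 the longer of the two.

I turn to the height of the barrier. Unless something else is named, an energy here is an electronic energy at ωB97M-V/def2-TZVP on geometries from B3LYP-D3(BJ)/def2-SVP in the gas phase, and a barrier is counted from the minimum at the reactant end of the path. The calculation gives a barrier of 9.3 kcal/mol in electronic energy above the minimum at the reactant end of the path at ωB97M-V/def2-TZVP//B3LYP-D3(BJ)/def2-SVP in the gas phase. The blind forecast of 29.0 kcal/mol for the barrier in electronic energy above the minimum at the reactant end of the path at ωB97M-V/def2-TZVP//B3LYP-D3(BJ)/def2-SVP in the gas phase lies 19.7 kcal/mol over the calculated value. For the whole step I note a -4.1 kcal/mol reaction energy in electronic energy between the minima at the two ends of the path at ωB97M-V/def2-TZVP//B3LYP-D3(BJ)/def2-SVP in the gas phase.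

Next, the geometry, one bond at a time. I take the forming bond. The optimised product has N2-C6 measuring 1.42 Å at the product end of the path. Then comes N2-C6 measuring 1.84 Å at the transition state. The forecast of 1.95 Å for N2-C6 is 0.11 Å longer than the calculated value and counts as a hit.

I take the breaking bond. The ester starts with O4-C6 measuring 1.38 Å at the reactant end of the path. Then comes O4-C6 measuring 1.53 Å at the transition state. The forecast of 1.85 Å for O4-C6 is 0.32 Å longer than the calculated value.

What moves across the top of the path? The saddle point carries a single imaginary frequency of 293i cm-1. Of the stretching of the two forming and breaking bonds in the imaginary mode, N2-C6 makes up 82%.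

I want the electrons now. The charges are IAO charges and the bond orders are of Wiberg's kind, in the IAO basis, at B3LYP-D3(BJ)/def2-SVP. On the nitrogen I place a charge of -0.27 e on N2 at the reactant end of the path beside a charge of -0.17 e on N2 at the transition state. On the carbonyl carbon I place a charge of 0.53 e on C6 at the reactant end of the path beside a charge of 0.50 e on C6 at the transition state.

Along the chain I read C9-C5 with a bond order of 1.22 and C1-O4 with a bond order of 1.23. I also read N2-C9 with a bond order of 1.66 and C5-C1 with a bond order of 1.57.

How far have the two bonds at C6 come? The calculation shows N2-C6 with a bond order of 0.47 and O4-C6 with a bond order of 0.71. N2-C6 has covered 44% of the way to its product bond order. O4-C6 has covered 28% of the way to its product bond order. On average the two forming and breaking bonds stand at 36% of their change in bond order. The blind forecast that the transition state would be central does not hold: this is an early transition state.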